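The step is drawn as `C[C:4]1=[C:7](c2ccncc2)[N:5](C)[C:2](=[O:1])[C:6]1=O>>C[C:4](/[C:7](c1ccncc1)=[N:5]/C)=[C:6]=O.[C-:2]#[O+:1]`, and the groups at its reacting atoms can be read directly from the drawing: a methyl group on N5, a second methyl group on C4, and a pyridine ring on C7, joined through the carbon opposite its own nitrogen. As drawn, from left to right, this step is a loss of carbon monoxide from a pyrrole-2,3-dione to an imidoylketene. The left side is one molecule, `C[C:4]1=[C:7](c2ccncc2)[N:5](C)[C:2](=[O:1])[C:6]1=O`, a five-membered ring of C4, C7, N5, C2 and C6. C2 and C6 are neighbours in that ring, and each is a carbonyl carbon: C2 bears O1, and C6 bears an unlabelled oxygen. C2 lies between N5 and C6, and C4 and C7 share the ring's carbon-carbon double bond. The right side is two molecules. One is `C/[N:5]=[C:7](/[C:4](C)=[C:6]=O)c1ccncc1`, an open chain that runs from the methyl group on N5 through C7 and C4 to C6. The other is `[C-:2]#[O+:1]`, made up of C2 and O1, with a formal negative charge on C2 and a formal positive charge on O1. N5-C2 breaks and C2-C6 breaks, and these are the only two ring bonds of C2. No pair of atoms is newly joined on the product side. N5-C7 rises to a double bond, C6-C4 rises to a double bond, and C4-C7 drops to a single bond. C2-O1, drawn double on the left, is drawn triple on the right. In the chain, C6 carries two double bonds, one to C4 and one to its oxygen. Each reaction energy is taken between the separate, relaxed molecules of the two sides; electronic energies in the gas phase are used throughout; one set of geometries, optimised at B3LYP-D3(BJ)/def2-SVP, serves both levels. This step's reaction energy reads 42.2 kcal/mol at B3LYP-D3(BJ)/def2-SVP and 31.7 kcal/mol at ωB97M-V/def2-TZVP: the reaction energy shifts by -10.5 kcal/mol. Over 226 counted steps of this class, the median shift is -10.5 kcal/mol and eight of ten fall between -11.2 kcal/mol and -9.6 kcal/mol; among those counted, this step lies inside that span. For a further step in this class, the reaction energy at ωB97M-V/def2-TZVP is estimated as the one at B3LYP-D3(BJ)/def2-SVP less 10.5 kcal/mol, allowing 0.9 kcal/mol, that span's farthest reach from its median; the margin is on the shift between the two levels alone, not on how accurate either level is. On this step 42.2 kcal/mol less 10.5 kcal/mol gives 31.7 kcal/mol, which is the value computed at ωB97M-V/def2-TZVP to the tenth.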